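Looking at `COC(=O)[c:2]1[cH:8][cH:4]oc(=O)[cH:9]1.OC[C:5]#[CH:7]>>COC(=O)[C:2]1=[CH:8][C@@H:4]2OC(=O)[C@H:9]1[CH:7]=[C:5]2CO`, the forecaster pictured the pyrone ring as the diene and the carbon-carbon triple bond as the dienophile. The step drawn here, read from left to right, is a Diels-Alder reaction of a 2-pyrone with an alkyne. Partner A is `COC(=O)[c:2]1[cH:8][cH:4]oc(=O)[cH:9]1`, which bears C2, C4, C8 and C9, and partner B is `[CH:7]#[C:5]CO`, which bears C5 and C7.

The ring of partner A runs through C2, C8, C4, the ring oxygen, the carbonyl carbon and C9. C2 bears the ester group, C4 is bonded to the ring oxygen, and C9 is bonded to the carbonyl carbon. In partner B, C7 carries a hydrogen and C5 carries the hydroxymethyl group. C9-C7 and C4-C5 form in this step, so a new carbon ring closes through C2, C8, C4, C5, C7 and C9. The lactone bridge stays attached across C4 and C9. In the drawn product, C2-C8 rises to a double bond, while C9-C2 and C8-C4 drop to single bonds and C7-C5 drops from a triple to a double bond.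

The forecaster reasoned that the ester group on C2 would pull electron density out of the diene. It judged that the diene would therefore be electron-poor. The forecaster argued that the hydroxymethyl group of partner B would neither donate nor withdraw strongly. It concluded that this pairing would give a weak frontier-orbital match. The forecaster thought that an alkyne would be a poorer partner than an alkene, since its pi bond should be stiffer and the forming ring would have to bend its linear carbons. The ring of partner A should also give up its stabilization, and the forecaster concluded that each of these costs would raise the barrier.

For the two forming bonds, the forecaster reasoned that C9 would be the more electrophilic end of the diene. It assumed that C7, the unsubstituted alkyne end, would pair with that atom. It expected C9-C7 to be the shorter forming bond and C4-C5 the longer one. The forecaster judged that both distances would suit a concerted transition state, and it concluded that the transition state would be central between reactants and product.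

In the calculation, along the path the bonds change in one stage, and along the path C9-C7 and C4-C5 change together. The optimised saddle point has C9-C7 at 2.20 Å at the transition state. The forecast of 2.15 Å for C9-C7 was 0.05 Å too short, which counts as a hit. The bond at the oxygen-bearing carbon comes with C4-C5 at 2.26 Å. The forecast of 2.30 Å for C4-C5 was 0.04 Å too long, which counts as a hit. C9-C7 at the transition state, 2.20 Å, is shorter than C4-C5, 2.26 Å. The same two bonds come to C9-C7 at 1.53 Å at the product end of the path and C4-C5 at 1.53 Å.

The next question concerns bonding at the saddle point. Charges are IAO charges and bond orders are Wiberg bond orders in the IAO basis, at B3LYP-D3(BJ)/def2-SVP. The forming bonds show a bond order of 0.35 for C9-C7 at the transition state and a bond order of 0.30 for C4-C5. The pair has a synchronicity of 0.93 at the transition state. Within the ring of partner A, the same point has a bond order of 1.38 for C2-C8 at the transition state, a bond order of 1.35 for C9-C2 and a bond order of 1.41 for C8-C4. The triple bond of partner B stands at a bond order of 2.45 for C7-C5. C9-C7 has made 35% of its change in bond order, and C4-C5 has made 31% of its change in bond order. The two forming bonds have made 33% of their change in bond order on average. The blind forecast that the transition state would be central does not hold: the transition state is early.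

The four carbons that join up also carry charges. One end of the diene shows a charge of -0.19 e on C9 at the reactant end of the path and a charge of -0.17 e on C9 at the transition state. Its other end shows a charge of 0.11 e on C4 at the reactant end of the path and a charge of 0.10 e on C4 at the transition state. On the alkyne, one carbon shows a charge of -0.22 e on C7 at the reactant end of the path and a charge of -0.20 e on C7 at the transition state. The carbon bearing the hydroxymethyl group shows a charge of -0.05 e on C5 at the reactant end of the path and a charge of -0.06 e on C5 at the transition state.

The energy of the step is the remaining question. Unless something else is named, an energy here is an electronic energy at ωB97M-V/def2-TZVP on geometries from B3LYP-D3(BJ)/def2-SVP in the gas phase, and a barrier is counted from the separated molecules. Reaching the saddle point requires both molecules to change shape, and the electronic distortion energy of partner A at B3LYP-D3(BJ)/def2-SVP in the gas phase, 17.8 kcal/mol, is larger than that of partner B, 12.7 kcal/mol. The 17.8 kcal/mol of electronic energy to distort partner A, the 12.7 kcal/mol of electronic energy to distort partner B and the electronic interaction energy of -16.4 kcal/mol between them add up to the barrier of 14.1 kcal/mol in electronic energy above the separated molecules at B3LYP-D3(BJ)/def2-SVP in the gas phase. The step as drawn has a -43.1 kcal/mol reaction energy in electronic energy between the separate, relaxed molecules of the two sides at ωB97M-V/def2-TZVP//B3LYP-D3(BJ)/def2-SVP in the gas phase. For the climb itself, the calculation gives a barrier in electronic energy above the separated molecules at ωB97M-V/def2-TZVP//B3LYP-D3(BJ)/def2-SVP in the gas phase that comes to 18.9 kcal/mol. The blind forecast of 27.0 kcal/mol for the barrier in electronic energy above the separated molecules at ωB97M-V/def2-TZVP//B3LYP-D3(BJ)/def2-SVP in the gas phase was 8.1 kcal/mol too high.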